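Which groups sit on the reacting atoms of `CCC(=O)C[C@@:5]1([Cl:1])[N:8]=[N:2]1>>CCC(=O)C[C:5][Cl:1].[N:8]#[N:2]`? On C5 stand the chlorine atom Cl1 and a methylene group, and that methylene group links C5 to a carbonyl carbon that carries an ethyl group. C5 bears no hydrogen, and N8 and N2 carry no substituent. Each nitrogen is bonded to C5 and to the other nitrogen.

The step drawn here, read from left to right, is a loss of dinitrogen from a diazirine to a carbene.

What does the reactant hold beyond those groups? `CCC(=O)C[C:5]1([Cl:1])[N:8]=[N:2]1` contains a three-membered ring of one carbon and two nitrogens, with a nitrogen-nitrogen double bond as one of its sides. The ring stands at the end of a chain of five carbons: the two of the ethyl group, the carbonyl carbon, the methylene carbon and C5. One atom, the methylene carbon, separates C5 from the carbonyl carbon, and the carbonyl group is no member of the ring.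

Which bonds change as drawn? C5-N8 breaks, and C5-N2 breaks in the same step. These are the two ring bonds to C5, so the ring opens and one molecule becomes two. N8-N2 is drawn as a double bond in the reactant and as a triple bond in `N#N`.

What is new in the organic product? In `CCC(=O)C[C:5][Cl:1]`, C5 has two neighbours, Cl1 and the methylene group, and has lost its bonds to nitrogen.

What stays as it was? Neither side of the arrow carries a formal charge. The ethyl group, the carbonyl group and the methylene group are drawn alike on both sides.

Gas phase, electronic energies, barriers from the reactant at its lowest located minimum; the geometries come from B3LYP-D3(BJ)/def2-SVP.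

At M06-2X/def2-TZVP this step's barrier is 37.9 kcal/mol, at ωB97M-V/def2-TZVP 35.6 kcal/mol: a move by -2.3 kcal/mol. Among the 56 steps of its class computed alike the median move is -2.1 kcal/mol; between -2.4 kcal/mol and -1.8 kcal/mol lie eight of ten: this step lies inside that span. For a next step of this class computed alike: add the class's median to the barrier at M06-2X/def2-TZVP and allow for 0.3 kcal/mol: in eight of ten or more of these steps the sum lay that near the barrier at ωB97M-V/def2-TZVP. On this step itself 37.9 kcal/mol with the median added gives 35.8 kcal/mol, 0.2 kcal/mol from the 35.6 kcal/mol at ωB97M-V/def2-TZVP: within that allowance; taken as it is, the barrier at M06-2X/def2-TZVP misses that at ωB97M-V/def2-TZVP by 2.3 kcal/mol; this step is itself among the 56 steps counted.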